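The forecaster could see the drawn reaction and the list of bonds that change. It could not see any energy, length or charge from the calculation. From those structures alone it would have to reach a barrier, two bond lengths at the saddle point and a place on the path.

The reaction as drawn is `Br/[CH:1]=[CH:6]/[CH:5]=[CH2:7].O=C1C[C:9](=[CH2:4])C(=O)O1>>O=C1C[C@@:9]2(C(=O)O1)[C@@H:1](Br)[CH:6]=[CH:5][CH2:7][CH2:4]2`.

As drawn, from left to right, this step is a Diels-Alder reaction.

Partner A is `[CH2:7]=[CH:5]/[CH:6]=[CH:1]/Br`, which bears C1, C5, C6 and C7, and partner B is `[CH2:4]=[C:9]1CC(=O)OC1=O`, which bears C4 and C9.

What can be read off the drawing? C1 carries the bromine and is joined to C6 by a double bond, and C5 is joined to the methylene end C7 by another. C9 stands in the five-membered ring of partner B, next to one of its two carbonyl groups, and carries the methylene C4 by a double bond. Two bonds form, C7-C4 and C1-C9, and they close a new six-membered ring. C7-C5, C6-C1 and C4-C9 drop to single bonds, while C5-C6 gains double-bond character. The path taken up here is the exo one.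

What might one foresee from this? The forecaster reasoned that the carbonyl group beside C9 should pull electron density out of the exocyclic double bond and leave C4 the exposed site. It reasoned that the unsubstituted methylene C7 should be the readier end of partner A, since the bromine on C1 should withdraw electron density. The forecaster expected C7-C4 to form well ahead of C1-C9. It expected C7-C4 to be fairly short at the saddle point. The forecaster judged that C1-C9 would stay long, since it would join a bromine-bearing carbon to a fully substituted carbon.

The barrier came next in its reasoning. The forecaster reasoned that the bromine on C1 and the fully substituted C9 would both raise the barrier above that of a plain diene. The forecaster concluded that the ring would have barely begun to form at the saddle point, which should place the transition state early on the path.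

Where, then, do the two new bonds stand at the saddle point? The optimised structure has C7-C4 at 2.04 Å at the transition state. The forecast of 2.15 Å for C7-C4 came out 0.11 Å too long, which counts as a hit.

At the other end of the forming ring stands C1-C9 at 2.59 Å. The forecast of 2.65 Å for C1-C9 came out 0.06 Å too long, which counts as a hit. For comparison, the finished ring has C7-C4 at 1.53 Å at the product end of the path and C1-C9 at 1.54 Å.

How far has the bonding itself gone at this point? Bond orders are Wiberg bond orders in the IAO basis and charges are IAO charges, at B3LYP-D3(BJ)/def2-SVP. The two new bonds show a C7-C4 bond order of 0.48 at the transition state and a C1-C9 bond order of 0.21. The chain of partner A then carries a C5-C6 bond order of 1.36, a C7-C5 bond order of 1.43 and a C6-C1 bond order of 1.55. In partner B the calculation has a C4-C9 bond order of 1.42. Set against the two ends of the path, C7-C4 has made 47% of its change in bond order, and C1-C9 has made 22% of its change in bond order. The two forming bonds have made 34% of their change in bond order on average. The blind forecast that the transition state would be early holds: the saddle point is early.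

What remains is the energy of the step. Unless something else is named, an energy here is an electronic energy at ωB97M-V/def2-TZVP on geometries from B3LYP-D3(BJ)/def2-SVP in the gas phase, and a barrier is counted from the separated molecules.

Reshaping the first molecule for the saddle point takes an electronic distortion energy of partner A of 17.2 kcal/mol at B3LYP-D3(BJ)/def2-SVP in the gas phase. The second molecule needs an electronic distortion energy of partner B of 11.5 kcal/mol at B3LYP-D3(BJ)/def2-SVP in the gas phase. Contact between the two reshaped partners brings an electronic interaction energy of -20.6 kcal/mol between the two distorted partners at the transition state at B3LYP-D3(BJ)/def2-SVP in the gas phase. The 17.2 kcal/mol of electronic energy to distort partner A, the 11.5 kcal/mol of electronic energy to distort partner B and the electronic interaction energy of -20.6 kcal/mol between them add up to the barrier of 8.1 kcal/mol in electronic energy above the separated molecules at B3LYP-D3(BJ)/def2-SVP in the gas phase.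

The step as a whole comes with a reaction energy of -48.8 kcal/mol in electronic energy between the separate, relaxed molecules of the two sides at ωB97M-V/def2-TZVP//B3LYP-D3(BJ)/def2-SVP in the gas phase.

How high is the climb to the saddle point? The calculation gives a 15.8 kcal/mol barrier in electronic energy above the separated molecules at ωB97M-V/def2-TZVP//B3LYP-D3(BJ)/def2-SVP in the gas phase. The blind forecast of 20.0 kcal/mol for the barrier in electronic energy above the separated molecules at ωB97M-V/def2-TZVP//B3LYP-D3(BJ)/def2-SVP in the gas phase came out 4.2 kcal/mol too high.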